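As drawn, `[CH2:4]=[NH+:3][CH2-:2].COC(OC)/[CH:1]=[CH:9]/C>>COC(OC)[C@H:1]1[CH2:2][NH:3][CH2:4][C@@H:9]1C` puts a dimethoxymethyl group on C1 and a methyl group on C9 of the alkene, and `[CH2:4]=[NH+:3][CH2-:2].C/[CH:9]=[CH:1]/C1CCC1>>C[C@@H:9]1[CH2:4][NH:3][CH2:2][C@H:1]1C1CCC1` has that methyl group on C9 again and a cyclobutyl group on C1. The partner in both is the same ylide, with its carbon ends C2 and C4 on nitrogen N3. C2-C1 and C4-C9 are the two new bonds, and a ring of five atoms closes.

The change sits on C1, an atom that gains a bond. The two oxygens of the dimethoxymethyl group stand one atom further out, on the carbon joined to C1.

What should this change do? The forecaster reasoned that the barrier would depend mainly on how low the empty orbital of the alkene lay. It reasoned that the cyclobutyl group would push that orbital up slightly and would offer no polar contact to the ylide. It thought that the oxygens of the dimethoxymethyl group would pull density from C1 and would bring that orbital down. The forecaster pictured an oxygen lone pair close to the hydrogen on the ylide nitrogen as a stabilising contact. The forecaster judged the two groups about equal in the room they take up. The forecaster expected the dimethoxymethyl alkene to have the lower barrier and guessed a size for the gap.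

Unless something else is named, an energy here is an electronic energy at ωB97M-V/def2-TZVP on geometries from B3LYP-D3(BJ)/def2-SVP in the gas phase and a barrier is counted from the separated molecules. On the order of the two barriers, the blind forecast that the dimethoxymethyl member would have the lower barrier holds: the barrier in electronic energy above the separated molecules at ωB97M-V/def2-TZVP//B3LYP-D3(BJ)/def2-SVP in the gas phase for the dimethoxymethyl member, -0.6 kcal/mol, is lower than that for the cyclobutyl member, 1.9 kcal/mol. The blind forecast of 2.0 kcal/mol for the gap by which the dimethoxymethyl member would lie below the other, both barriers taken in electronic energy above the separated molecules at ωB97M-V/def2-TZVP//B3LYP-D3(BJ)/def2-SVP in the gas phase, came out 0.5 kcal/mol too small, which counts as a hit. Member against member, the barrier in electronic energy above the separated molecules at ωB97M-V/def2-TZVP//B3LYP-D3(BJ)/def2-SVP in the gas phase of the cyclobutyl member lies 2.5 kcal/mol above that of the dimethoxymethyl member.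

What do the new bonds look like at the saddle point? The bond to ask about is C2-C1, made at the carbon that carries the changed group. Bond orders are Wiberg bond orders in the IAO basis, at B3LYP-D3(BJ)/def2-SVP. For the distance at C1, C2-C1 at the transition state of the cyclobutyl member, 2.52 Å, is shorter than that bond at the transition state of the dimethoxymethyl member, 2.56 Å.

The other new bond, C4-C9, is made at the carbon with the methyl group. The two members are about the same in the C4-C9 distance, the mean share of their change in bond order that the two forming bonds have made and the synchronicity, all at the transition state.

Each member can then be read on its own. C2-C1 at the transition state of the dimethoxymethyl member, 2.56 Å, is longer than C4-C9, 2.44 Å, and at the transition state of the dimethoxymethyl member, C4-C9 and C2-C1 are about equally far along. C2-C1 at the transition state of the cyclobutyl member, 2.52 Å, is longer than C4-C9, 2.45 Å, and C4-C9 and C2-C1 are about equally far along at the transition state of the cyclobutyl member.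

Where on the path does the saddle point stand? The transition state is early in both members.

And where does the step end? The reaction energy in electronic energy between the separate, relaxed molecules of the two sides at ωB97M-V/def2-TZVP//B3LYP-D3(BJ)/def2-SVP in the gas phase for the dimethoxymethyl member, -71.8 kcal/mol, and that for the cyclobutyl member, -72.2 kcal/mol, are about the same.

One further pair of barriers remains to be set beside the first. The barrier in electronic energy above the separated molecules at B3LYP-D3(BJ)/def2-SVP in the gas phase for the dimethoxymethyl member, -3.2 kcal/mol, is lower than that for the cyclobutyl member, -0.4 kcal/mol.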